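`COC(=O)[C:6]#[N+:5][N-:2]C.N#C[C:1](C#N)=[CH2:9]`

Student: What happens to the atoms in this step, and what margin do I keep on a further step like it?

Tutor: A methyl ester group sits on C6, a methyl group sits on N2, two cyano groups sit on C1, and C9 is a methylene end, as the reaction drawn here shows: `COC(=O)[C:6]#[N+:5][N-:2]C.N#C[C:1](C#N)=[CH2:9]>>COC(=O)[C:6]1=[N:5][N:2](C)[C:1](C#N)(C#N)[CH2:9]1`. As drawn, from left to right, this step is a 1,3-dipolar cycloaddition of a nitrile imine to an alkene.

Two molecules stand on the left. The first is an open chain in which C6 is triply bonded to N5, N5 carries a formal plus charge, and N2, singly bonded to N5, carries a formal minus charge. The second is an alkene with C1 and C9 joined by a carbon-carbon double bond. One molecule stands on the right, a ring of five atoms with no formal charges, in the sequence C6, N5, N2, C1, C9. Two bonds are new on that side: C6-C9 joins the methylene end to the carbon bearing the ester group, and N2-C1 joins the methylated nitrogen to the carbon bearing the cyano groups. No bond breaks as drawn. C6-N5 drops to a double bond, and C9-C1 drops to a single bond.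

Only the level of the energy changes: the geometries are those of B3LYP-D3(BJ)/def2-SVP; electronic energies in the gas phase are used throughout; each reaction energy is taken between the separate, relaxed molecules of the two sides. The reaction energy of this step is -60.0 kcal/mol at B3LYP-D3(BJ)/def2-SVP, -66.2 kcal/mol at ωB97M-V/def2-TZVP: a shift of -6.2 kcal/mol. For this class (323 counted steps), shifts run from -6.4 kcal/mol to -2.9 kcal/mol in eight cases of ten, with a median of -5.1 kcal/mol; this step, one of those counted, lies inside that span. With a further step of this class in hand, the estimate of the reaction energy at ωB97M-V/def2-TZVP is the value at B3LYP-D3(BJ)/def2-SVP less 5.1 kcal/mol, usually to within 2.2 kcal/mol, as far as that span reaches from the median; the margin tells how well the one level can stand in for the other in this class, not how accurate either is. For this step the rule yields -60.0 kcal/mol less 5.1 kcal/mol, that is -65.1 kcal/mol; the calculation at ωB97M-V/def2-TZVP has -66.2 kcal/mol, 1.1 kcal/mol away, inside the margin.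

How often such an estimate holds was counted on some computed cases of the class; for further cases it may hold less often.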